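`[CH:1]#[N+:2][CH2-:6].C[C:4]#[C:5]c1cccnc1`

The bonds to be made are C1-C5 and C6-C4, between the two molecules of the reaction `[CH:1]#[N+:2][CH2-:6].C[C:4]#[C:5]c1cccnc1>>C[C:4]1=[C:5](c2cccnc2)[CH:1]=[N:2][CH2:6]1`. The step drawn here, read from left to right, is a 1,3-dipolar cycloaddition of a nitrile ylide to an alkyne. The ylide `[CH:1]#[N+:2][CH2-:6]` is a chain of three heavy atoms: C1 carries one hydrogen and a triple bond to N2, N2 carries a formal positive charge and a single bond to C6, and C6 is a methylene end with a formal negative charge. The alkyne `C[C:4]#[C:5]c1cccnc1` has its triple bond between C4 and C5; C4 bears a methyl group, and C5 bears a pyridine ring, attached through a ring carbon separated from the ring nitrogen by one further carbon. The product `C[C:4]1=[C:5](c2cccnc2)[CH:1]=[N:2][CH2:6]1` is one neutral molecule with a five-membered ring of C1, N2, C6, C4 and C5. In it, C1-C5 joins the hydrogen-bearing end of the ylide to the pyridine-bearing alkyne carbon, and C6-C4 joins the methylene end to the methyl-bearing alkyne carbon. No atom leaves its partner: what is gone is one bond from each triple bond, as C5-C4 is a double bond in the product and C1 and N2 are joined by a double bond. Both formal charges are gone as well. Each reaction energy is taken between the separate, relaxed molecules of the two sides; all energies are electronic energies in the gas phase; both levels are run on one set of geometries, from B3LYP-D3(BJ)/def2-SVP. This step's reaction energy is -89.1 kcal/mol at B3LYP-D3(BJ)/def2-SVP and -84.1 kcal/mol at B3LYP-D3(BJ)/def2-TZVP, a shift of +5.0 kcal/mol. Over 296 counted steps of this class, the median shift is +5.6 kcal/mol and eight of ten fall between +5.1 kcal/mol and +6.4 kcal/mol; among those counted, this step lies under that span. For a further step of this class, the estimate of the reaction energy at B3LYP-D3(BJ)/def2-TZVP is the value at B3LYP-D3(BJ)/def2-SVP plus 5.6 kcal/mol; the margin is 0.8 kcal/mol (how far the span above reaches from its median); that margin is on the change of level alone. Worked on this step, -89.1 kcal/mol plus 5.6 kcal/mol makes -83.5 kcal/mol; the calculation at B3LYP-D3(BJ)/def2-TZVP has -84.1 kcal/mol; the difference, 0.6 kcal/mol, is inside the margin; a step beyond the span's end nearer the median can still lie inside the margin, which is the span's longer side. This step's reaction energy is better taken from ωB97M-V/def2-TZVP, which on the same geometries gives -93.1 kcal/mol.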